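`C[S:1][O:5][C:7]1([C:8]#[C:6]c2ccco2)CCCC1`

The ring of five reacting atoms at the saddle point runs S1, O5, C7, C8, C6 and back to S1, and it belongs to this step: `C[S:1][O:5][C:7]1([C:8]#[C:6]c2ccco2)CCCC1>>C[S@:1](=[O:5])[C:6](c1ccco1)=[C:8]=[C:7]1CCCC1`.

Read the left side atom by atom. Sulfur carries a methyl group and is bonded to O5. O5 sits on C7, a carbon of the cyclopentane ring, and C7 also carries the alkyne C8 and C6. The furan ring hangs on C6. On the right side, C6-S1 is a new bond and C7-O5 is lost. O5 stays on sulfur, and O5-S1 rises to a double bond. C8-C7 rises to a double bond too. C6, C8 and C7 now make an allene, with the furan ring on C6 and C7 still a member of the cyclopentane ring.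

As drawn, from left to right, this step is a [2,3]-sigmatropic rearrangement of a propargylic sulfenate to an allenyl sulfoxide.

That much can be read from the drawing. What it leaves open is the price. How high is the barrier to this step, what separates its two ends in energy, and how far apart do those numbers stand from one level of theory to the next?

The saddle point and the minima on both sides were optimised at B3LYP-D3(BJ)/def2-SVP; each other level here is a single point on those geometries. Energies are given in electronic energy at B3LYP-D3(BJ)/def2-SVP in the gas phase and a barrier is counted from the minimum at the reactant end of the path, unless something else is named.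

The step has to clear a barrier of 18.4 kcal/mol at B3LYP-D3(BJ)/def2-SVP in the gas phase, in electronic energy, above the minimum at the reactant end of the path. Now the other levels, on those same geometries. The first single point to look at brings a barrier of 19.6 kcal/mol at B3LYP/6-31G(d)//B3LYP-D3(BJ)/def2-SVP in the gas phase, in electronic energy, above the minimum at the reactant end of the path. With the basis set changed, the calculation finds a barrier of 13.4 kcal/mol at B3LYP-D3(BJ)/def2-TZVP//B3LYP-D3(BJ)/def2-SVP in the gas phase, in electronic energy, above the minimum at the reactant end of the path. A different method comes next, with a barrier of 20.3 kcal/mol at PBE0-D3(BJ)/def2-SVP//B3LYP-D3(BJ)/def2-SVP in the gas phase, in electronic energy, above the minimum at the reactant end of the path. The row closes with a barrier of 23.7 kcal/mol at ωB97X-D/6-311+G(d,p)//B3LYP-D3(BJ)/def2-SVP in the gas phase, in electronic energy, above the minimum at the reactant end of the path.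

Now the energy between the two ends of the path, level by level. The geometry's own level has a 6.8 kcal/mol reaction energy at B3LYP-D3(BJ)/def2-SVP in the gas phase, in electronic energy, between the minima at the two ends of the path. The first single point carries a 5.1 kcal/mol reaction energy at B3LYP/6-31G(d)//B3LYP-D3(BJ)/def2-SVP in the gas phase, in electronic energy, between the minima at the two ends of the path. The changed basis set comes with a -5.7 kcal/mol reaction energy at B3LYP-D3(BJ)/def2-TZVP//B3LYP-D3(BJ)/def2-SVP in the gas phase, in electronic energy, between the minima at the two ends of the path. The remaining two levels give a 5.4 kcal/mol reaction energy at PBE0-D3(BJ)/def2-SVP//B3LYP-D3(BJ)/def2-SVP in the gas phase, in electronic energy, between the minima at the two ends of the path and a 5.1 kcal/mol reaction energy at ωB97X-D/6-311+G(d,p)//B3LYP-D3(BJ)/def2-SVP in the gas phase, in electronic energy, between the minima at the two ends of the path.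

Back to the barrier, with each level placed beside the geometry's own and taken in the same order. For the first single point, set against B3LYP-D3(BJ)/def2-SVP, B3LYP/6-31G(d)//B3LYP-D3(BJ)/def2-SVP raises the barrier, counted from the minimum at the reactant end of the path, by 1.2 kcal/mol; both barriers are in electronic energy in the gas phase. With the basis set changed, set against B3LYP-D3(BJ)/def2-SVP, B3LYP-D3(BJ)/def2-TZVP//B3LYP-D3(BJ)/def2-SVP lowers the barrier, counted from the minimum at the reactant end of the path, by 5.0 kcal/mol; both barriers are in electronic energy in the gas phase. For the different method, set against B3LYP-D3(BJ)/def2-SVP, PBE0-D3(BJ)/def2-SVP//B3LYP-D3(BJ)/def2-SVP raises the barrier, counted from the minimum at the reactant end of the path, by 1.9 kcal/mol; both barriers are in electronic energy in the gas phase. And at the end of the row, set against B3LYP-D3(BJ)/def2-SVP, ωB97X-D/6-311+G(d,p)//B3LYP-D3(BJ)/def2-SVP raises the barrier, counted from the minimum at the reactant end of the path, by 5.3 kcal/mol; both barriers are in electronic energy in the gas phase. By experiment this kind of rearrangement runs downhill, even where a calculation makes it uphill: in solution, propargylic sulfenates as a rule turn wholly into the allenyl sulfoxides.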